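`COC(=O)[C:2](C#N)=[N+:9]=[N-:8].FC(F)(F)[C:3]#[CH:4]>>COC(=O)[C@:2]1(C#N)[N:9]=[N:8][C:3](C(F)(F)F)=[CH:4]1`

`C=C[C:2](C(=O)OC)=[N+:9]=[N-:8].FC(F)(F)[C:3]#[CH:4]>>C=C[C@@:2]1(C(=O)OC)[N:9]=[N:8][C:3](C(F)(F)F)=[CH:4]1`

The pair shown is made of two reactions of a single class: each time, from left to right as drawn, a 1,3-dipolar cycloaddition of a diazo compound to an alkyne.

Shared by both members: an alkyne with a trifluoromethyl group on C3 and a hydrogen on C4, and a diazo carbon C2 that carries a methyl ester group and is bonded to N9, with N8 as the terminal nitrogen. Each left-hand side has two separate molecules; each right-hand side has one, and it holds a ring of five atoms: C2, N9, N8, C3, C4. The changes between the two sides are the same in the cyano member and the vinyl member. C2-C4 forms, and N8-C3 forms: two new bonds. No pair of atoms bonded on the left ends up unbonded on the right. C2-N9 drops to a single bond. C4-C3 is drawn triple on the left and double on the right. The formal charges drawn on N9 and N8 on the left are gone on the right. C2 has two neighbouring groups and N9 on the left, and gains C4 as a fourth neighbour on the right. The one group that differs is the remaining substituent on C2: a cyano group in the cyano member, a vinyl group in the vinyl member. On both sides of each reaction, that group sits directly on C2, an atom whose bonds change, and it is bonded there through its own carbon.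

Right-hand side less left-hand side, taken between the separate, relaxed molecules of the two sides: that is either member's reaction energy; the reaction energies compared are electronic ones, for the gas phase; lower means more negative or less positive, and a lower member is named only where the two differ by more than 1.0 kcal/mol; at neither level is a structure relaxed again: reactants and products stand as optimised at B3LYP-D3(BJ)/def2-SVP.

Taken at B3LYP/def2-SVP, the reaction energy is -34.4 kcal/mol in the cyano member's case and -35.6 kcal/mol in the vinyl member's; the two differ by 1.2 kcal/mol, with the vinyl member the lower.

The reaction energies at B3LYP-D3(BJ)/def2-SVP are -41.0 kcal/mol (the cyano member) and -42.5 kcal/mol (the vinyl member); the vinyl member's reaction energy is the lower of the two, by 1.5 kcal/mol.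

The vinyl member's reaction energy less the cyano member's equals the energy of an exchange on paper, in which the vinyl member's reaction runs forwards and the cyano member's backwards.

As the level changes, the cyano member's reaction energy shifts by -6.6 kcal/mol, the vinyl member's by -6.9 kcal/mol; with its sign, the difference is -1.2 kcal/mol before and -1.5 kcal/mol after the change, 0.3 kcal/mol apart.

From 491 reactions of this class 566 pairs were formed and counted: this change of level shifts a reaction energy by 6.8 kcal/mol and the difference within a pair by 0.8 kcal/mol, median sizes; in eight pairs out of ten the difference changes by at most 1.6 kcal/mol; ranking is possible at B3LYP/def2-SVP for 415 pairs: at B3LYP-D3(BJ)/def2-SVP the ranking comes out the same in 372, opposite in 7, too close to call in 36; this pair was itself counted for the class.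

On a further pair from this class, the difference at B3LYP/def2-SVP serves as the estimate at B3LYP-D3(BJ)/def2-SVP, to within 1.6 kcal/mol eight times out of ten; of the 415 ranked pairs the ranking survives in 372; for a single reaction energy the median shift is 6.8 kcal/mol: at least twice a difference's 0.8 kcal/mol; the 1.6 kcal/mol reflects how the differences scatter, not how accurate either level is.

This pair's own difference changes by 0.3 kcal/mol between the two settings, within the rule's 1.6 kcal/mol; the ranking is the same both times: the vinyl member lies lower at B3LYP/def2-SVP and at B3LYP-D3(BJ)/def2-SVP.

How often such an estimate holds was counted on some computed cases of the class; for further cases it may hold less often.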